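In `COC(=O)O[C@@H:2]1[CH2:6][N:8](C)[C:7]1=O` the reacting atoms are the members of a four-membered lactam ring. C2 carries the oxygen of a methyl carbonate group and one hydrogen; C6 is a methylene carbon; N8 bears a methyl group; C7 is the carbonyl carbon, joined to both N8 and C2. Around the ring the bonds are C2-C6, C6-N8, N8-C7 and C2-C7. The products are `COC(=O)O[CH:2]=[CH2:6]` and `C[N:8]=[C:7]=O`, so the ring is divided into two fragments. C2-C7 breaks, and C6-N8 breaks. C2-C6 rises to a double bond, leaving a vinyl group on the carbonate oxygen. N8-C7 rises to a double bond, which gives methyl isocyanate. The carbonate group and the methyl group on nitrogen are unchanged in the drawn structures.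

The saddle point of this cleavage and the minima on both sides were optimised at B3LYP-D3(BJ)/def2-SVP, and each further level is a single point on those structures. How high is the barrier of the ring opening, and by how much does the number differ when another level evaluates the same structures? As a convention, energies are given in electronic energy at B3LYP-D3(BJ)/def2-SVP in the gas phase, unless something else is named, and a barrier is counted from the reactant at its lowest located minimum.

The shifts come before the barriers, beginning with the same functional in another basis set: going from B3LYP-D3(BJ)/def2-SVP to B3LYP-D3(BJ)/def2-TZVP//B3LYP-D3(BJ)/def2-SVP, in electronic energy in the gas phase, lowers the barrier, counted from the reactant at its lowest located minimum, by 4.2 kcal/mol. For the next method, in the Pople-type basis set, going from B3LYP-D3(BJ)/def2-SVP to M06-2X/6-311+G(d,p)//B3LYP-D3(BJ)/def2-SVP, in electronic energy in the gas phase, raises the barrier, counted from the reactant at its lowest located minimum, by 2.5 kcal/mol. With that method in the other basis set, going from B3LYP-D3(BJ)/def2-SVP to M06-2X/def2-TZVP//B3LYP-D3(BJ)/def2-SVP, in electronic energy in the gas phase, raises the barrier, counted from the reactant at its lowest located minimum, by 2.6 kcal/mol. In the basis set of the geometry, going from B3LYP-D3(BJ)/def2-SVP to PBE0-D3(BJ)/def2-SVP//B3LYP-D3(BJ)/def2-SVP, in electronic energy in the gas phase, raises the barrier, counted from the reactant at its lowest located minimum, by 6.3 kcal/mol. For the remaining level, going from B3LYP-D3(BJ)/def2-SVP to ωB97X-D/6-311+G(d,p)//B3LYP-D3(BJ)/def2-SVP, in electronic energy in the gas phase, raises the barrier, counted from the reactant at its lowest located minimum, by 4.3 kcal/mol.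

The barriers themselves stand in the same sequence of levels: keeping the structures of the saddle point and of the minima on both sides as B3LYP-D3(BJ)/def2-SVP gave them, the barrier in electronic energy above the reactant at its lowest located minimum in the gas phase is 59.9 kcal/mol at B3LYP-D3(BJ)/def2-SVP, 55.7 kcal/mol at B3LYP-D3(BJ)/def2-TZVP, 62.4 kcal/mol at M06-2X/6-311+G(d,p), 62.5 kcal/mol at M06-2X/def2-TZVP, 66.2 kcal/mol at PBE0-D3(BJ)/def2-SVP and 64.1 kcal/mol at ωB97X-D/6-311+G(d,p).

What does the cleavage cost between the separate molecules of the two sides? The calculation finds a 15.0 kcal/mol reaction energy in electronic energy between the separate, relaxed molecules of the two sides at B3LYP-D3(BJ)/def2-SVP in the gas phase. With the other basis set the result is a 7.9 kcal/mol reaction energy in electronic energy between the separate, relaxed molecules of the two sides at B3LYP-D3(BJ)/def2-TZVP//B3LYP-D3(BJ)/def2-SVP in the gas phase. The two single points of the next method yield a 14.3 kcal/mol reaction energy in electronic energy between the separate, relaxed molecules of the two sides at M06-2X/6-311+G(d,p)//B3LYP-D3(BJ)/def2-SVP in the gas phase and a 12.1 kcal/mol reaction energy in electronic energy between the separate, relaxed molecules of the two sides at M06-2X/def2-TZVP//B3LYP-D3(BJ)/def2-SVP in the gas phase. The last two levels come to a 23.1 kcal/mol reaction energy in electronic energy between the separate, relaxed molecules of the two sides at PBE0-D3(BJ)/def2-SVP//B3LYP-D3(BJ)/def2-SVP in the gas phase and a 15.9 kcal/mol reaction energy in electronic energy between the separate, relaxed molecules of the two sides at ωB97X-D/6-311+G(d,p)//B3LYP-D3(BJ)/def2-SVP in the gas phase.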